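In `C=[C:5](C)[CH:4]=O.C[C:1](=O)[NH2:6]>>C=[C:5](C)[C:1](C)=O.O=[CH:4][NH2:6]` the bonds C1-C5 and N6-C4 form, and the bonds C5-C4 and C1-N6 break. In this step, as in every member of its class, a carbon-carbon bond forms, a carbon-nitrogen bond forms, a carbon-carbon bond breaks and a carbon-nitrogen bond breaks; the members are steps that start from two molecules, all from a public data set and recomputed here. For the class it counts which bonds change and which of them share an atom, nothing else in the molecules; no member has more than 10 non-hydrogen atoms.

Methacrolein is an aldehyde: C4 is its carbonyl carbon, bearing a hydrogen and a doubly bonded oxygen, and the third bond of C4 runs to C5. C5 is an alkene carbon, joined to a terminal methylene group by the double bond and also carrying a methyl group, which leaves C5 with no hydrogen of its own. Acetamide has C1 as its carbonyl carbon, bearing a methyl group and a doubly bonded oxygen, and the third bond of C1 runs to N6, a nitrogen with two hydrogens. C1 also has no hydrogen. Each molecule contributes one breaking bond: C5-C4 is lost from methacrolein and C1-N6 is lost from acetamide. At the saddle point the reacting atoms form a ring of four, with C1, C5, C4 and N6 in that sequence around it. The products are the ketone `C=[C:5](C)[C:1](C)=O` and formamide `[NH2:6][CH:4]=O`. The new bond C1-C5 makes C1 a ketone carbon flanked by a methyl group and the alkene carbon C5, and the new bond N6-C4 gives C4 an amino group beside its hydrogen and oxygen.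

The two barriers told here count from the separated molecules; in this class two molecules meet at the saddle point; all at B3LYP-D3(BJ)/def2-SVP, geometries and harmonic frequencies too, as ideal gases at 298.15 K and 1 atm each. To the electronic barrier are added the changes in zero-point energy and thermal enthalpy and the entropy term, which is minus the temperature times the change in entropy. In electronic energy the barrier is 64.0 kcal/mol, in free energy 79.9 kcal/mol: this step's correction comes to +15.9 kcal/mol. Taken alone the entropy term amounts to +15.9 kcal/mol; joining two freely moving molecules into one unit at the saddle point trades translation and rotation for vibration. Four in five of 34 counted steps of the class show a correction from +12.4 kcal/mol to +15.6 kcal/mol, median +13.6 kcal/mol; this step's correction lies over that range. An estimate for a further step of the class: its electronic barrier and 13.6 kcal/mol on top, give or take 2.0 kcal/mol; at least four counted steps in five bear that out. This step's own sum, 77.6 kcal/mol, misses the computed 79.9 kcal/mol by 2.3 kcal/mol: outside the margin.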